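`COC(=O)[C:6]1=[CH:10][C@@H:5]2[C:7](=O)[O:8][C@H:9]1[CH:11]=[C:3]2c1ncco1`

The bonds to break are C5-C7 and C9-O8, none has to be made, and the step as drawn is `COC(=O)[C:6]1=[CH:10][C@@H:5]2[C:7](=O)[O:8][C@H:9]1[CH:11]=[C:3]2c1ncco1>>COC(=O)[c:6]1[cH:10][cH:5][c:3](-c2ncco2)[cH:11][cH:9]1.O=[C:7]=[O:8]`. The step drawn here, read from left to right, is a retro-Diels-Alder loss of carbon dioxide from the bicyclic adduct of a 2-pyrone and an alkyne. Note to self, start with the reactant `COC(=O)[C:6]1=[CH:10][C@@H:5]2[C:7](=O)[O:8][C@H:9]1[CH:11]=[C:3]2c1ncco1`: its bridgeheads are C5 and C9, each bearing one hydrogen, and three bridges link them. The first bridge runs from C5 through C10 and C6 to C9, with a double bond between C10 and C6; C10 carries a hydrogen and C6 the methyl ester group. The second runs from C5 through C3 and C11 to C9, with a double bond between C3 and C11; C11 carries a hydrogen, and C3 carries an oxazole ring, joined through the ring carbon between its nitrogen and oxygen. The third is the lactone bridge: carbonyl carbon C7 sits on C5, ring oxygen O8 on C9. Cutting C5-C7 and C9-O8 frees that whole bridge as carbon dioxide, `O=[C:7]=[O:8]`, where C7 still has its carbonyl oxygen and O8-C7 rises to a double bond. The other product is `COC(=O)[c:6]1[cH:10][cH:5][c:3](-c2ncco2)[cH:11][cH:9]1`, and what is new in it is the benzene ring made of the six carbons C5, C10, C6, C9, C11 and C3. C5 and C9 now bear one hydrogen and two ring neighbours each. C5-C10, C5-C3, C6-C9 and C9-C11 gain double-bond character as bonds of that ring, and C10-C6 and C3-C11, drawn double in the reactant, are now ring bonds too. In this class one molecule passes through the saddle point; level, geometries and harmonic frequencies: B3LYP-D3(BJ)/def2-SVP, gas phase; both barriers count from the reactant at its lowest located minimum. No vibration is ever at rest; what all of them keep at absolute zero is the zero-point energy, and its change enters the barrier. This step's barrier: 15.3 kcal/mol in electronic energy, 13.5 kcal/mol with zero-point energy; the correction is -1.8 kcal/mol. Among 356 steps of this class the correction runs from -1.9 kcal/mol to -1.5 kcal/mol in four cases of five, with -1.7 kcal/mol as its median; the step told here lies inside that range. On a further step of the class take 1.7 kcal/mol off the electronic barrier and keep a margin of 0.2 kcal/mol: that held in at least four of five counted steps. What the median correction gives here, 13.6 kcal/mol, misses the computed 13.5 kcal/mol by 0.1 kcal/mol: inside the margin.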